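Student: How high is the barrier for splitting this ring into two fragments, and what does the transition state look like?

Tutor: Let me begin with a forecaster who saw only the drawn structures. On seeing them the forecaster thought at once that the barrier would be very high. The forecaster reasoned that a carbon-carbon bond and a strong amide-type carbon-nitrogen bond would have to give way in the same step. It reasoned further, mistakenly, that the migrating methylene group would have nothing attached to steady it; in fact that group is bonded to the ring NH, whose lone pair can do so. The three-membered product was expected to be a costly ring with a poorly conjugated amide. The hydroxyl group on the nitrogen was thought to do nothing to help that nitrogen push electrons toward its carbonyl carbon. From costly products the forecaster inferred that the transition state should look like them. The forecaster pictured the methylene carbon bridging the two carbonyl carbons, so that the new carbon-carbon contact would still be long. The ring carbon-nitrogen bond was expected to be stretched well beyond its starting length.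

Now the structures themselves. The reactant is `O=[C:2]1N[CH2:8][C:1](=O)[N:3]1O`, a ring of five atoms with a hydroxyl group on N3. N3 sits between the two carbonyl carbons C1 and C2, and the methylene carbon C8 is attached to C1. The products are `O=[C:2]1N[CH2:8]1`, a ring of three atoms, and the open fragment `O=[C:1]=[N:3]O`. To get there, C8-C1 breaks, C8-C2 forms and N3-C2 breaks. N3-C1 rises to a double bond in the open fragment. At the saddle point the reacting atoms C8, C1, N3 and C2 form a ring of four atoms.

Take geometry next, bond by bond. The new bond ends up in the small ring with C8-C2 at 1.48 Å at the product end of the path. The optimised saddle point has C8-C2 at 1.65 Å at the transition state. On this distance, the forecast of 2.05 Å for C8-C2 was 0.40 Å too long. Next comes the bond that ties N3 to C2, which starts with N3-C2 at 1.42 Å at the reactant end of the path. At the saddle point the calculation finds N3-C2 at 1.54 Å at the transition state. The forecast of 1.95 Å for N3-C2 was 0.41 Å too long. The third bond, the one the methylene carbon lets go of, starts with C8-C1 at 1.53 Å at the reactant end of the path and has C8-C1 at 2.53 Å at the transition state.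

Lengths are one measure of how much has happened, and bond orders are another. A word on definitions: the charges are IAO charges and the bond orders are of Wiberg's kind, in the IAO basis, at B3LYP-D3(BJ)/def2-SVP. By that measure C8-C2 has covered 69% of the way to its product bond order at the transition state, and C8-C1 has covered 87% of the way to its product bond order. For the carbon-nitrogen bond, N3-C2 has covered 28% of the way to its product bond order. Between the two bonds that break, along the path C8-C1 changes before N3-C2. The bond that stays in the open fragment shows an N3-C1 bond order of 1.50 at the transition state. Over the whole set, the three forming and breaking bonds have made 61% of their change in bond order on average. As to where on the path the saddle point lies, the blind forecast that the transition state would be late holds: this is a late transition state.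

The vibration that carries the molecule over the top has a single imaginary frequency of 565i cm-1. Within that motion, of the stretching of the three forming and breaking bonds in the imaginary mode, C8-C2 makes up 48%.

That leaves your question about the height. The convention comes before the number: barriers are counted from the minimum at the reactant end of the path; unless something else is named they are given in electronic energy, in the gas phase, at M06-2X/def2-TZVP//B3LYP-D3(BJ)/def2-SVP. The two fragments lie at a reaction energy of 68.6 kcal/mol in electronic energy between the minima at the two ends of the path at M06-2X/def2-TZVP//B3LYP-D3(BJ)/def2-SVP in the gas phase. The climb to the saddle point comes out as a 107.5 kcal/mol barrier in electronic energy above the minimum at the reactant end of the path at M06-2X/def2-TZVP//B3LYP-D3(BJ)/def2-SVP in the gas phase. Set against that figure, the blind forecast of 68.0 kcal/mol for the barrier in electronic energy above the minimum at the reactant end of the path at M06-2X/def2-TZVP//B3LYP-D3(BJ)/def2-SVP in the gas phase was 39.5 kcal/mol too low.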